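How high is the barrier of the step `C[CH:4]=[C:9]=O.ClC=[C:3]=[O:2]>>C[C@H:4]1[C:9](=O)[O:2]/[C:3]1=C\Cl`, and which numbers can stand for it? C4 carries a methyl group and is doubly bonded to C9. In the other molecule, a chlorine sits on the carbon next to C3, and C3 is doubly bonded to O2. C4-C3 and C9-O2 form as new bonds, while C4-C9 and C3-O2 each drop to a single bond. The product holds a four-membered ring. The step drawn here, read from left to right, is a [2+2] cycloaddition of two ketenes to a 4-alkylidene beta-lactone (the diketene type).

The forecaster reasoned that the methyl group should raise the nucleophilicity of C4. It reasoned that the chlorine should make C3 a better acceptor. The forecaster expected the charge-separated transition state to gain from both groups. It thought that the methyl group should add a cost at the forming bond. The forecaster argued that the lost entropy and the new four-membered ring should work against the step. The forecaster expected a barrier below that of the unsubstituted parent. For the reaction energy, the forecaster reasoned that turning two cumulene pi bonds into two sigma bonds should pay strongly, and that the four-membered ring should give part of this back. The forecaster expected a clearly downhill step.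

For the numbers that follow, unless something else is named, an energy here is an electronic energy at ωB97M-V/def2-TZVP on geometries from B3LYP-D3(BJ)/def2-SVP in the gas phase, and a barrier is counted from the separated molecules. Bare electronic energy is the first kind to consider. The step has a barrier in electronic energy above the separated molecules at ωB97M-V/def2-TZVP//B3LYP-D3(BJ)/def2-SVP in the gas phase that comes to 11.4 kcal/mol. The blind forecast of 25.0 kcal/mol for the barrier in electronic energy above the separated molecules at ωB97M-V/def2-TZVP//B3LYP-D3(BJ)/def2-SVP in the gas phase came out 13.6 kcal/mol too high.

Zero-point energy is the next kind. The calculation arrives at a barrier in electronic energy with zero-point energy above the separated molecules at ωB97M-V/def2-TZVP//B3LYP-D3(BJ)/def2-SVP in the gas phase that comes to 13.3 kcal/mol. One kind further on, the step shows a barrier in enthalpy above the separated molecules at ωB97M-V/def2-TZVP//B3LYP-D3(BJ)/def2-SVP in the gas phase that comes to 12.4 kcal/mol.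

The free energy of activation is the difference in free energy between the saddle point and the starting point, the quantity that enters the rate of the step. Its harmonic form comes first. Here the step has a barrier in free energy (harmonic, 1 atm) above the separated molecules at ωB97M-V/def2-TZVP//B3LYP-D3(BJ)/def2-SVP in the gas phase that comes to 26.0 kcal/mol. The treatment of the low modes is the next choice. It leads to a barrier in free energy (low modes after Grimme, 1 atm) above the separated molecules at ωB97M-V/def2-TZVP//B3LYP-D3(BJ)/def2-SVP in the gas phase that comes to 26.2 kcal/mol. The standard state is the last choice, and the harmonic form again comes first. The step then shows a barrier in free energy (harmonic, 1 M) above the separated molecules at ωB97M-V/def2-TZVP//B3LYP-D3(BJ)/def2-SVP in the gas phase that comes to 24.1 kcal/mol. With the low modes treated as before, the figure is a barrier in free energy (low modes after Grimme, 1 M) above the separated molecules at ωB97M-V/def2-TZVP//B3LYP-D3(BJ)/def2-SVP in the gas phase that comes to 24.3 kcal/mol.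

The remaining question is where the count starts. For two partners, a second starting point lies at the reactant end of the path. The step has a barrier in electronic energy above the complex of the two partners at ωB97M-V/def2-TZVP//B3LYP-D3(BJ)/def2-SVP in the gas phase that comes to 14.0 kcal/mol. The corresponding figure for the standard state just discussed is a barrier in free energy (harmonic, 1 M) above the complex of the two partners at ωB97M-V/def2-TZVP//B3LYP-D3(BJ)/def2-SVP in the gas phase that comes to 19.4 kcal/mol. Counted from the complex of the two partners the barrier in electronic energy at B3LYP-D3(BJ)/def2-SVP in the gas phase is 3.8 kcal/mol higher than counted from the separated molecules. Keep basis-set superposition in mind: with a double-zeta basis, partners that sit close use each other's basis functions, so the complex and the saddle point both come out a few kcal/mol too low relative to the separated molecules.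

What remains is where the step leads. The calculation arrives at a reaction energy of -33.6 kcal/mol in electronic energy between the minima at the two ends of the path at ωB97M-V/def2-TZVP//B3LYP-D3(BJ)/def2-SVP in the gas phase. A second figure is a reaction energy of -31.9 kcal/mol in electronic energy between the minima at the two ends of the path at B3LYP-D3(BJ)/def2-SVP in the gas phase. A third figure is a reaction energy of -36.2 kcal/mol in electronic energy between the separate, relaxed molecules of the two sides at ωB97M-V/def2-TZVP//B3LYP-D3(BJ)/def2-SVP in the gas phase. As for the overall energy change, the blind forecast of -21.0 kcal/mol for the reaction energy in electronic energy between the separate, relaxed molecules of the two sides at ωB97M-V/def2-TZVP//B3LYP-D3(BJ)/def2-SVP in the gas phase came out 15.2 kcal/mol too high.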